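We start with what stands on the board before anything changes: `O=C1C[NH:7][CH:8]1[N:9]=[C:3]=O>>O=C1C[NH:7][C:3](=O)[N:9]=[CH:8]1`. The reactant is a four-membered ring holding a ketone, a methylene group and an amine nitrogen, and the ring carbon between amine and ketone carries an isocyanate group. The product is a six-membered ring. N7-C3 forms and N7-C8 breaks, and the reacting atoms make a ring of four atoms at the transition state.

Atom by atom, the IAO charge, at B3LYP-D3(BJ)/def2-SVP, in e at the reactant end of the path, then at the transition state, then at the product end: C3 0.52, 0.48, 0.49; N9 -0.32, -0.43, -0.25; C8 0.05, 0.12, 0.01; N7 -0.42, -0.32, -0.35. N9 is the isocyanate nitrogen, the atom that ties the cumulated carbon C3 to the ring carbon C8, and of the three places it is at the transition state that N9 is most negative: by 0.11 e against the reactant end of the path, by 0.18 e against the product end.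

Again reactant end, transition state, product end of the path: the Wiberg orders (IAO basis, at B3LYP-D3(BJ)/def2-SVP) of the bonds that change: N7-C3 0.01, 0.75, 1.18; N7-C8 0.99, 0.56, 0.01; C3-N9 1.94, 1.34, 0.99; C8-N9 0.99, 1.27, 1.86. N7 is the amine nitrogen of the small ring, with its hydrogen still on it on both sides of the arrow; C3 is the isocyanate carbon, which ends as a carbonyl carbon of the product ring, and C8 is the ring carbon that N7 leaves. In the calculation, of the bonds that form or break, N7-C3, which forms, has come furthest at the transition state, 63% of its change in bond order, and N7-C8, which breaks, least, 44%. Over the bonds that form or break (N7-C3 and N7-C8), and not over those that only change their order, the synchronicity at the transition state comes to 0.83; at 1 all of them would have gone through the same share of their change in bond order. N7-C8 makes up 91% of the stretching of the two forming and breaking bonds in the transition state's imaginary mode (567i cm-1): the largest share.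

We go back to N9, where two of the changing bonds meet, one to the isocyanate carbon and one to the ring carbon. Added up over the changing bonds that end at one atom, the Wiberg orders at the reactant end of the path, at the transition state and at the product end come to: N9 (C3-N9 and C8-N9): 2.93, 2.61, 2.85, lowest at the transition state. Of every 100 labelled atoms, in the steps computed for this set as this one was, that have two or more changing bonds and are more negative at the transition state than at either end of the path, the sum of these bonds' orders is lowest at the transition state, by 0.10 or more against both ends, in 95, neither lowest nor highest by that much in 5, and highest in 0; N9 is one of the 95 with the lowest sum at the transition state.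

For the passage of the amine nitrogen N7 from the ring carbon to the isocyanate carbon, the calculation gives a barrier of 38.5 kcal/mol in electronic energy above the minimum at the reactant end of the path at ωB97M-V/def2-TZVP//B3LYP-D3(BJ)/def2-SVP in the gas phase.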